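The forecaster thought of the nitrogen on seeing `n1c(-c2ccncc2)c(sc1Nc1cccc(c1)C)[CH:2]=[O:9].[CH:4](=[CH:7]\[N:3]1[C@@H](CCC1)[C:6]([OH:1])=O)/C>>s1c(Nc2cccc(c2)C)nc(c1[C@@H:2]([C@H:4](C)/[CH:7]=[N+:3]1/[C@H]([C:6](=O)[O-:1])CCC1)[OH:9])-c1ccncc1`. It reasoned that the lone pair on N3 should push electron density through C7 into C4, making C4 strongly nucleophilic. It pictured C4 attacking C2 and the acid of the proline unit delivering H1 to O9, with no free alkoxide forming. The forecaster expected the pyridine ring on the thiazole to activate the aldehyde, but it also reasoned that the anilino nitrogen should donate through the ring into the carbonyl group. The forecaster concluded that this donation should leave the aldehyde less electrophilic than a simple aliphatic one, and that losing the conjugation should add some cost. The barrier was expected to depend on how well the proton transfer would neutralise the charge on oxygen. The forecaster assumed a contact from the acid to the carbonyl oxygen in the reactants, which should lower their energy and add a little to the barrier. For the proton, the forecaster reasoned that O9 should become much more basic than the carboxylate oxygen once the C2-C4 bond forms. It therefore expected H1 to be roughly shared between the two oxygens and to sit slightly nearer O9, with both bonds to it stretched.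

In kind, the step is an addition of a proline enamine to an aldehyde. Two bonds form, C2-C4 and O9-H1, and one breaks, H1-O1. In the product C7-C4 turns into a single bond and N3-C7 becomes a double bond, so the nitrogen bears a positive charge. The acid group has become a carboxylate, and O9 is now a hydroxyl oxygen on C2.

The energies and geometries are those of OrbMol v2, a neural network potential. Here energies are gas-phase electronic energy, counted from the two partners' complex, except where stated. The energy balance of the step is a reaction energy that comes to 1.9 kcal/mol from the first minimum to the last. The calculation finds a barrier of 19.6 kcal/mol. The blind forecast of 14.0 kcal/mol for the barrier lies 5.6 kcal/mol under the calculated value. The path started from one initial conformer.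

Now the structure at the top of that climb. Bond orders are Wiberg's, computed with GFN2-xTB. The optimised structure has C2-C4 of length 2.20 Å at the saddle and C2-C4 with a bond order of 0.31. The product has C2-C4 of length 1.57 Å at the path's product end. The enamine part shows C7-C4 with a bond order of 1.41 at the transition state and N3-C7 with a bond order of 1.38. The aldehyde and acid groups show C2-O9 with a bond order of 1.32 and O1-C6 with a bond order of 1.38.

That leaves the proton. In the reactant the acid has an H1-O1 length of 0.98 Å at the start of the path. Next come H1-O1 with a bond order of 0.22 at the transition state and H1-O1 at 1.35 Å at the saddle point. The forecast of 1.25 Å for H1-O1 is 0.10 Å shorter than the calculated value. On the side of the aldehyde oxygen, the product has O9-H1 measuring 0.98 Å at the path's end. The matching saddle point values are O9-H1 with a bond order of 0.59 at the transition state and O9-H1 at 1.09 Å in the transition structure. The forecast of 1.18 Å for O9-H1 is 0.09 Å longer than the calculated value. The potential aims to copy ωB97M-V/def2-TZVPD. The energy of the saddle point was lowered by three tenths of a kcal/mol, a correction fitted to DFT on steps of this kind.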